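In `O=c1o[cH:2][cH:7][cH:3][cH:1]1.C[C:9](C)=[CH:6]Cl>>C[C:9]1(C)[C@H:1]2C(=O)O[C@H:2]([CH:7]=[CH:3]2)[C@@H:6]1Cl`, the reacting atoms of the ring stand next to its ester group, and those of the alkene carry methyl groups and chlorine. As drawn, from left to right, this step is a Diels-Alder reaction of a 2-pyrone with an alkene. The first reactant is a six-membered ring that holds one oxygen, with a carbonyl carbon between that oxygen and C1. C2 is bonded to the ring oxygen and bears one hydrogen; C1 is bonded to the carbonyl carbon and also bears one hydrogen. As drawn, the ring holds the double bonds C1-C3 and C7-C2, linked through the single bond C3-C7. In the alkene, the double bond C9-C6 joins C9, which bears two methyl groups, to C6, which bears chlorine and one hydrogen. Two bonds form: C1-C9 and C2-C6. C1-C3 drops to a single bond, C7-C2 drops to a single bond and C9-C6 drops to a single bond, and C3-C7 rises to a double bond. The product contains a new six-membered carbocycle, spanned by the ester bridge between C1 and C2; C9 is now a quaternary carbon, and the chlorine stands on a ring carbon bonded to bridgehead C2. Both barriers count from the separated molecules, at B3LYP-D3(BJ)/def2-SVP in the gas phase, with geometries and harmonic frequencies of that level; in this class two molecules meet at the saddle point. To the electronic barrier is added the change in zero-point energy, the energy that a molecule's vibrations keep even at absolute zero. This step's barrier: 18.6 kcal/mol in electronic energy, 20.0 kcal/mol with zero-point energy; the correction is +1.4 kcal/mol. The class is counted over 180 steps: their median correction is +1.5 kcal/mol, and four in five of them fall between +1.3 kcal/mol and +1.7 kcal/mol; the step told here lies inside that range. An estimate for a further step of the class: its electronic barrier and 1.5 kcal/mol on top, give or take 0.2 kcal/mol; at least four counted steps in five bear that out. 18.6 kcal/mol plus 1.5 kcal/mol makes 20.1 kcal/mol; computed: 20.0 kcal/mol; the gap, 0.1 kcal/mol, lies inside the margin.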